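`Cl[C:1]#[N+:3][O-:4].O=C(c1ccco1)[CH:7]=[CH2:8]`

Two bonds have to be made in this cycloaddition: C1-C7 forms and O4-C8 forms. No bond of the drawn structures is broken outright. C1-N3 drops to a double bond and C7-C8 drops to a single bond. The partners are `Cl[C:1]#[N+:3][O-:4]`, whose C1 carries a chlorine and whose O4 bears the formal negative charge next to the positively charged N3, and `O=C(c1ccco1)[CH:7]=[CH2:8]`, a vinyl ketone in which C7 is attached to the carbonyl carbon and C8 is the terminal methylene end. The carbonyl group in turn carries a furan ring, which takes no part in the bond changes. The product is `O=C(c1ccco1)[C@@H:7]1[C:1](Cl)=[N:3][O:4][CH2:8]1`. In it the carbon end of the three-atom unit is joined to the substituted alkene carbon, and the oxygen end to the methylene carbon, so a five-membered heterocycle closes with the acyl group and the chlorine on neighbouring ring carbons.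

The drawn structures leave several things open. Does the ring close in a single passage over one saddle point, or is there a stop on the way? Where on the path does the saddle point lie? How high is it? And which of the two new bonds, if either, has come further there?

Some conventions are needed to follow the path. Throughout this discussion, by bond order is meant the Wiberg bond order in the IAO basis. As for the energies, barriers are counted from the complex of the two partners; unless something else is named they are given in electronic energy, in the gas phase, at B3LYP-D3(BJ)/def2-SVP.

On the overall form of the profile the calculation is plain: the path runs in one stage. The reacting atoms form a ring of five atoms at the transition state, and the enone is s-cis there.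

The place to begin is the reactant end, where the quantities of interest are the two separations between the partners. In the computed path, 1% into the stretch of the path in which the bonds change, the electronic energy at B3LYP-D3(BJ)/def2-SVP in the gas phase stands at 4.0 kcal/mol above the complex of the two partners; C1-C7 is 2.68 Å long (bond order 0.04), O4-C8 is 2.56 Å long (0.07).

The next thing to look for is the top of the profile. According to the calculation, the transition state lies at 32% of the stretch of the path in which the bonds change, and judged by how far the bond changes have come, the transition state is early. Seen in detail, 32% into the stretch of the path in which the bonds change, the electronic energy at B3LYP-D3(BJ)/def2-SVP in the gas phase stands at 8.1 kcal/mol above the complex of the two partners; C1-C7 is 2.33 Å long (bond order 0.22), O4-C8 is 2.27 Å long (0.24). On the question of the two new bonds, at the transition state, O4-C8 and C1-C7 are about equally far along. Further along the same coordinate, C1-C7 is half changed at 53% of the stretch of the path in which the bonds change, and O4-C8 is half changed at 53% of that stretch.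

The height of the saddle point is available at two levels on one geometry. The path's own level yields a barrier in electronic energy above the complex of the two partners at B3LYP-D3(BJ)/def2-SVP in the gas phase that comes to 8.1 kcal/mol. The single-point refinement gives a barrier in electronic energy above the complex of the two partners at ωB97M-V/def2-TZVP//B3LYP-D3(BJ)/def2-SVP in the gas phase that comes to 11.0 kcal/mol.

What remains is the product end, where the matter of interest is how close the two contacts have come to ordinary ring bonds and where the energy stands. There, 98% into the stretch of the path in which the bonds change, the electronic energy at B3LYP-D3(BJ)/def2-SVP in the gas phase stands at 36.7 kcal/mol below the complex of the two partners; C1-C7 is 1.62 Å long (bond order 0.91), O4-C8 is 1.58 Å long (0.86).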